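`N#Cc1cccc([C:6]2([C:9](=[O:1])[N-:4][Cl:5])CCC2)c1`

Question: what is the barrier of the step below, given that one and the same saddle point can be quoted as several different numbers?

Answer: C6 is a carbon of a four-membered ring, and it also carries an aromatic ring with a cyano group and the carbonyl carbon C9. C9 bears O1 and N4. N4 carries the formal negative charge and the chlorine Cl5. The reaction as drawn is `N#Cc1cccc([C:6]2([C:9](=[O:1])[N-:4][Cl:5])CCC2)c1>>N#Cc1cccc([C:6]2([N:4]=[C:9]=[O:1])CCC2)c1.[Cl-:5]`. The step drawn here, read from left to right, is a Hofmann rearrangement of an N-haloamide anion to an isocyanate and a halide ion. C6 keeps its ring and its aromatic group and takes N4 in place of C9. In the drawing C6-N4 is the new bond, C6-C9 breaks and N4-Cl5 breaks, and Cl5 leaves as the halide ion. C9-N4 rises to a double bond. How high does the saddle point of this change lie, what happens to that height from one kind of energy to the next, and from which zero is it counted?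

Unless the sentence names something else, read every energy as electronic energy at ωB97M-V/def2-TZVP on geometries from B3LYP-D3(BJ)/ma-def2-SVP (with p functions on hydrogen) in a conductor-like polarizable continuum model of water and every barrier as measured from the reactant at its lowest located minimum; the geometries were optimised in that medium too. On that footing the calculation places the saddle point at a barrier that comes to 22.0 kcal/mol in electronic energy above the reactant at its lowest located minimum at ωB97M-V/def2-TZVP//B3LYP-D3(BJ)/ma-def2-SVP (with p functions on hydrogen) in a conductor-like polarizable continuum model of water. The next kind of energy brings a barrier that comes to 20.3 kcal/mol in electronic energy with zero-point energy above the reactant at its lowest located minimum at ωB97M-V/def2-TZVP//B3LYP-D3(BJ)/ma-def2-SVP (with p functions on hydrogen) in a conductor-like polarizable continuum model of water. Enthalpy comes next, with a barrier that comes to 20.6 kcal/mol in enthalpy above the reactant at its lowest located minimum at ωB97M-V/def2-TZVP//B3LYP-D3(BJ)/ma-def2-SVP (with p functions on hydrogen) in a conductor-like polarizable continuum model of water. Then the step has a barrier that comes to 19.8 kcal/mol in free energy (harmonic, 1 atm) above the reactant at its lowest located minimum at ωB97M-V/def2-TZVP//B3LYP-D3(BJ)/ma-def2-SVP (with p functions on hydrogen) in a conductor-like polarizable continuum model of water. As a shift, going from electronic energy to free energy (harmonic, 1 atm) at B3LYP-D3(BJ)/ma-def2-SVP (with p functions on hydrogen) in a conductor-like polarizable continuum model of water lowers the barrier, counted from the reactant at its lowest located minimum, by 2.2 kcal/mol. The treatment of the low modes is the next thing to settle, and with it the step shows a barrier that comes to 19.9 kcal/mol in free energy (low modes after Grimme, 1 atm) above the reactant at its lowest located minimum at ωB97M-V/def2-TZVP//B3LYP-D3(BJ)/ma-def2-SVP (with p functions on hydrogen) in a conductor-like polarizable continuum model of water.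

The standard state is the reference concentration or pressure of each dissolved species at which its free energy is quoted. With the other reference, the harmonic treatment brings a barrier that comes to 19.8 kcal/mol in free energy (harmonic, 1 M) above the reactant at its lowest located minimum at ωB97M-V/def2-TZVP//B3LYP-D3(BJ)/ma-def2-SVP (with p functions on hydrogen) in a conductor-like polarizable continuum model of water. The treatment of the low modes then brings a barrier that comes to 19.9 kcal/mol in free energy (low modes after Grimme, 1 M) above the reactant at its lowest located minimum at ωB97M-V/def2-TZVP//B3LYP-D3(BJ)/ma-def2-SVP (with p functions on hydrogen) in a conductor-like polarizable continuum model of water.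

From where is the count made? Only one reactant enters this step, and there are no partners to separate. The path has its own minimum at the reactant end, and this second zero gives a barrier that comes to 22.0 kcal/mol in electronic energy above the minimum at the reactant end of the path at ωB97M-V/def2-TZVP//B3LYP-D3(BJ)/ma-def2-SVP (with p functions on hydrogen) in a conductor-like polarizable continuum model of water.

Where does the step lead? The step has a -45.7 kcal/mol reaction energy in electronic energy between the minima at the two ends of the path at B3LYP-D3(BJ)/ma-def2-SVP (with p functions on hydrogen) in a conductor-like polarizable continuum model of water. It also has a -38.4 kcal/mol reaction energy in electronic energy between the minima at the two ends of the path at ωB97M-V/def2-TZVP//B3LYP-D3(BJ)/ma-def2-SVP (with p functions on hydrogen) in a conductor-like polarizable continuum model of water.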